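What lay before the forecaster was a pair of drawn structures, the list of bonds that change, and the method to be used; nothing of the computed geometry or energy was available to it. The reactant `C/[CH:8]=[CH:5]/[C:6]1(O)[O:4][C:3]1(O)[CH3:9]` is a three-membered ring made of C6, O4 and C3. Each of the two ring carbons bears a hydroxyl group. C3 also carries the methyl carbon C9, and C6 carries the propenyl chain through C5, which is drawn with a double bond to C8. The product `C[CH:8](/[CH:5]=[C:6](/O)[C:3](O)=[O:4])[CH3:9]` has no ring. C9 is now attached to C8, O4 is the carbonyl oxygen of a carboxylic acid group at C3, and the double bond of the chain is drawn between C5 and C6. As drawn, then, C8-C9 forms, C9-C3 breaks and C6-O4 breaks, while C3-O4 rises to a double bond. The reacting atoms C8, C5, C6, O4, C3 and C9 make up the ring through which the change has to pass.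

From these structures the forecaster reasoned that a methyl group would be a poor migrating group, since it has neither lone pairs nor pi electrons to support a bridging arrangement. It reasoned further that a shift across a chain of this length would demand an extended transition state. The two hydroxyl groups were expected to help, one by donating into C6 as the ring oxygen leaves, the other by supporting the emerging carbonyl carbon. Even with that help the forecaster expected a costly climb for a gas-phase methyl migration. For the geometry, the forecaster argued that the opening of the small ring should be the easy part, so that C6-O4 should be clearly stretched at the saddle point. The methyl carbon was expected to sit roughly midway between C3 and C8. The forecaster judged that breaking and making would both be substantially advanced while the conjugation of the product would not yet be in place, and it concluded that the transition state would be central.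

The geometry comes first. For the departing methyl group, the optimised saddle point has C9-C3 at 2.03 Å at the transition state, against C9-C3 at 1.50 Å at the reactant end of the path. The blind forecast of 2.10 Å for C9-C3 at the transition state came out 0.07 Å too long, which counts as a hit. The ring bond to oxygen starts with C6-O4 at 1.44 Å at the reactant end of the path, and the saddle point shows C6-O4 at 2.35 Å at the transition state. On this distance, the forecast of 2.05 Å for C6-O4 came out 0.30 Å too short. The new bond is found with C8-C9 at 2.36 Å; it ends with C8-C9 at 1.54 Å at the product end of the path. At the saddle point the methyl carbon thus sits nearer to C3 than to C8, whereas the forecaster had placed it roughly midway.

How far each bond has come is a separate question from its length, and a convention is needed to answer it: by bond order is meant the Wiberg bond order in the IAO basis, by charge the IAO charge, at B3LYP-D3(BJ)/def2-SVP. In these terms C6-O4 has made 93% of its change in bond order at the transition state, whereas C9-C3 has made 53% of its change in bond order. For the forming bond, C8-C9 has made 34% of its change in bond order. Along the path C6-O4 changes before C9-C3, and along the path C8-C9 lags behind C6-O4. The path runs in one stage, with a synchronicity of 0.72 at the transition state. On average the three forming and breaking bonds stand at 60% of their change in bond order at the transition state. Regarding the place of the saddle point along the path, the blind forecast that the transition state would be central does not hold: the saddle point is late.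

The charges at the migrating carbon and at its destination can be set beside their starting values. The analysis has C9 with a charge of -0.41 e at the reactant end of the path and C9 with a charge of -0.53 e at the transition state. At the receiving end it has C8 with a charge of -0.11 e at the reactant end of the path and C8 with a charge of 0.02 e at the transition state.

There remain the energies, and here energies are given in electronic energy at ωB97M-V/def2-TZVP//B3LYP-D3(BJ)/def2-SVP in the gas phase, unless something else is named, and a barrier is counted from the minimum at the reactant end of the path. Between its two ends the step has a reaction energy of -27.8 kcal/mol in electronic energy between the minima at the two ends of the path at ωB97M-V/def2-TZVP//B3LYP-D3(BJ)/def2-SVP in the gas phase. The climb to the saddle point comes out as a 70.6 kcal/mol barrier in electronic energy above the minimum at the reactant end of the path at ωB97M-V/def2-TZVP//B3LYP-D3(BJ)/def2-SVP in the gas phase. The blind forecast of 44.0 kcal/mol for the barrier in electronic energy above the minimum at the reactant end of the path at ωB97M-V/def2-TZVP//B3LYP-D3(BJ)/def2-SVP in the gas phase came out 26.6 kcal/mol too low.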